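`CC[C:2]1=[CH:7][CH:5]=[CH:8][C@@H:3]1[B:4](C)C`

The bond to be made is B4-C8 and the bond to be broken is B4-C3, in the step drawn as `CC[C:2]1=[CH:7][CH:5]=[CH:8][C@@H:3]1[B:4](C)C>>CC[C:2]1=[CH:3][C@@H:8]([B:4](C)C)[CH:5]=[CH:7]1`. As drawn, from left to right, this step is a [1,5]-sigmatropic shift of a boryl group around a cyclopentadiene ring.

The reactant has a ring of five carbons, which run C2, C7, C5, C8, C3 around the ring, with C3 joined back to C2. Two double bonds are drawn in this ring, one between C2 and C7 and one between C5 and C8, and the single bond C5-C7 links them. C3 is the one saturated ring carbon: it carries a hydrogen and the boron atom B4, and it is drawn as a stereocentre. B4 has three bonds, one to C3 and one to each of two methyl groups. C2 carries an ethyl group and no hydrogen, while C7, C5 and C8 carry one hydrogen each. The ring neighbours of C3 are C2 and C8, so the carbon that takes up the boron stands next to the carbon that gives it up.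

In the same step, B4-C8 forms and B4-C3 breaks. C3-C2 rises to a double bond, and C5-C7 rises to a double bond. C8-C5 drops to a single bond, and C7-C2 drops to a single bond. No bond of the ring's skeleton forms or breaks, and the ring remains five-membered.

The product has C8 as its saturated ring carbon and as its stereocentre, bearing one hydrogen and the boron with both methyl groups. C3 now bears one hydrogen and no boron, and the ethyl group remains on C2.

Both barriers count from the reactant at its lowest located minimum, at B3LYP-D3(BJ)/def2-SVP, with geometries and harmonic frequencies of that level, as an ideal gas at 298.15 K and 1 atm; in this class one molecule passes through the saddle point. The Gibbs free energy of activation is the electronic barrier plus the changes in zero-point energy and thermal enthalpy, plus the entropy term, which is minus the temperature times the change in entropy. A correction of -0.2 kcal/mol leads from 3.6 kcal/mol in electronic energy to 3.4 kcal/mol in free energy. Over 46 counted reactions of the class: a median of +0.8 kcal/mol, +0.3 kcal/mol to +1.2 kcal/mol for four in five; here it lies under that range. Adding 0.8 kcal/mol to the electronic barrier of each of these reactions gave the one in free energy to within 0.5 kcal/mol in at least four cases in five: the margin to keep. Here: 3.6 kcal/mol plus 0.8 kcal/mol makes 4.4 kcal/mol, against 3.4 kcal/mol computed: 1.0 kcal/mol apart, outside the margin.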